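Hydroxyl and amino groups share one carbon, and a second amino group stands on the neighbouring diene, in the step drawn as `C=[C:9](/[C:5](N)=[CH:4]\C)[CH:3](O)[NH2:2]>>[H]/[N:2]=[CH:3]\O.C=[C:9]=[C:5](N)[CH2:4]C`. A class here gathers steps in which the same bonds change; in this step a carbon-hydrogen bond forms, a carbon-carbon bond breaks, a hydrogen-nitrogen bond breaks, a carbon-carbon single bond becomes a double bond, a carbon-nitrogen single bond becomes a double bond and a carbon-carbon double bond becomes a single bond; its fellow members are steps that start from one molecule, from two public data sets, recomputed here. For the class it counts which bonds change and which of them share an atom, nothing else in the molecule; no member has more than 10 non-hydrogen atoms. The reactant is a single open-chain molecule, a conjugated diene. C9 carries a terminal methylene group and is bonded to two further carbons. One is C3, which bears one hydrogen, the hydroxyl group and the amino group of N2. The other is C5, which bears its own amino group and is double-bonded to C4. C4 carries a methyl group and one hydrogen. H2 is one of the two hydrogens on N2. The N2-H2 bond breaks and the C4-H2 bond forms, which places H2 on C4. C3-C9 breaks, and this divides the molecule into two fragments. C3-N2 rises to a double bond, C5-C9 rises to a double bond and C5-C4 drops to a single bond. At the saddle point the reacting atoms form a ring of six atoms. One product is a small imine in which C3 bears the hydroxyl group and one hydrogen, and N2 bears one hydrogen. The other is an allene with C9 at its centre, in which C4 is now a methylene carbon between C5 and the methyl group. Geometries from B3LYP-D3(BJ)/def2-SVP; on them electronic energies in the gas phase, barriers from the minimum at the reactant end of the path. 56.9 kcal/mol at M06-2X/def2-TZVP, 56.6 kcal/mol at ωB97M-V/def2-TZVP: this step's barrier moves by -0.3 kcal/mol between the two. Among the 62 steps of its class computed alike the median move is +1.4 kcal/mol; between -0.2 kcal/mol and +2.1 kcal/mol lie eight of ten: this step lies under the lower end of that span. The class's median move, +1.4 kcal/mol, is smaller than the allowance, so it is the allowance that counts; for a next step computed alike expect the barrier at ωB97M-V/def2-TZVP within 1.6 kcal/mol of its barrier at M06-2X/def2-TZVP plus the class's median: in the class itself that held for eight of ten or more of the steps. Left as it stands, this step's 56.9 kcal/mol at M06-2X/def2-TZVP lies 0.3 kcal/mol from its barrier at ωB97M-V/def2-TZVP; adding the median gives 58.3 kcal/mol and leaves 1.7 kcal/mol: outside the allowance; on this step the median added makes the miss larger, not smaller. This step is itself among the 62 steps counted.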